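`CC(C)/[CH:9]=[S+:3]/[O-:4].Fc1cccc([C:2]#[CH:5])c1`

Both reactions start from the same sulfine, `CC(C)/[CH:9]=[S+:3]/[O-:4]`, whose carbon C9 carries an isopropyl group and is double-bonded to S3, which in turn bears O4. The alkyne has a terminal carbon C5 with its hydrogen and an internal carbon C2 with the group that varies: a 3-fluorophenyl ring in `[CH:5]#[C:2]c1cccc(F)c1` and a tert-butyl group in `[CH:5]#[C:2]C(C)(C)C`. C9-C2 forms and O4-C5 forms, and a five-membered ring closes through S3. The varied group stands directly on an atom that gains a bond, and the isopropyl group stands on the atom that it meets.

What should this change do to the barrier? The forecaster expected the aryl ring to conjugate with the triple bond and lower the empty orbital of the alkyne. It reasoned that the meta fluorine would pull in the same direction. The forecaster thought the flat ring could rotate out of the way of C9. The tert-butyl group was expected to raise that orbital and offer no conjugation. The forecaster argued that this group would come close to the isopropyl group on C9 at the forming bond. It concluded that the 3-fluorophenyl member would have the lower barrier, and it guessed a size for the gap.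

Unless something else is named, an energy here is an electronic energy at ωB97M-V/def2-TZVP on geometries from B3LYP-D3(BJ)/def2-SVP in the gas phase, and a barrier is counted from the separated molecules. The blind forecast that the 3-fluorophenyl member would have the lower barrier holds: the barrier in electronic energy above the separated molecules at ωB97M-V/def2-TZVP//B3LYP-D3(BJ)/def2-SVP in the gas phase for the tert-butyl member, 25.9 kcal/mol, is higher than that for the 3-fluorophenyl member, 20.7 kcal/mol. As to the margin, the blind forecast of 3.5 kcal/mol for the gap by which the 3-fluorophenyl member would lie below the other, both barriers taken in electronic energy above the separated molecules at ωB97M-V/def2-TZVP//B3LYP-D3(BJ)/def2-SVP in the gas phase, came out 1.7 kcal/mol too small, which counts as a hit.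

What, then, separates the two members in barrier? In the calculation, the barrier in electronic energy above the separated molecules at ωB97M-V/def2-TZVP//B3LYP-D3(BJ)/def2-SVP in the gas phase of the 3-fluorophenyl member lies 5.2 kcal/mol below that of the tert-butyl member.

The varied group stands on C2. The bond to ask about is C9-C2, with O4-C5 beside it. The bond orders are of Wiberg's kind, in the IAO basis and the charges are IAO charges, at B3LYP-D3(BJ)/def2-SVP. Where do the transition states stand along the path? The transition state is early in both members, and the two members are about the same in the mean share of their change in bond order that the two forming bonds have made, the charge on O4 and the charge on C2, all at the transition state.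

How evenly do the forming bonds change within each member? At the transition state of the tert-butyl member, O4-C5 and C9-C2 are about equally far along. Put beside the other member, the synchronicity at the transition state of the tert-butyl member, 0.99, is larger than that at the transition state of the 3-fluorophenyl member, 0.86.

Which atoms carry a difference in charge? At the terminal alkyne carbon, the charge on C5 at the transition state of the tert-butyl member, -0.13 e, is more negative than that at the transition state of the 3-fluorophenyl member, -0.09 e. At the sulfine carbon the calculation shows C9 with a charge of -0.28 e at the transition state of the tert-butyl member and C9 with a charge of -0.26 e at the transition state of the 3-fluorophenyl member.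

Where does the step end, once the five-membered ring stands? The reaction energy in electronic energy between the separate, relaxed molecules of the two sides at ωB97M-V/def2-TZVP//B3LYP-D3(BJ)/def2-SVP in the gas phase for the tert-butyl member, -49.6 kcal/mol, is higher than that for the 3-fluorophenyl member, -52.9 kcal/mol.

How far does the difference in barrier hang on the method? The barrier in electronic energy above the separated molecules at B3LYP-D3(BJ)/def2-SVP in the gas phase for the 3-fluorophenyl member, 9.4 kcal/mol, is lower than that for the tert-butyl member, 14.9 kcal/mol.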